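In `C1CC1[NH2+:6][BH3-:5]` a cyclopropyl group sits on N6, which is bonded to B5; H5 stands on B5 and H6 stands on N6. The partner `FC(F)(F)[C:8](c1ccoc1)=[O:7]` is a ketone whose carbonyl carbon C8 bears a trifluoromethyl group and a 3-furyl ring. In the ethyl member, the ketone is `CC[C:8](C(F)(F)F)=[O:7]`: an ethyl group stands on C8 in place of the ring, and the trifluoromethyl group and the amine-borane stay as they are. The 3-furyl step as drawn is `C1CC1[NH2+:6][BH3-:5].FC(F)(F)[C:8](c1ccoc1)=[O:7]>>C1CC1[NH:6][BH2:5].FC(F)(F)[C@@H:8](c1ccoc1)[OH:7]`, and the ethyl step differs from it in that one group. H5 passes from B5 to C8, and H6 passes from N6 to O7. H5-C8 and H6-O7 form, while B5-H5 and H6-N6 break, and C8-O7 drops to a single bond. The varied group therefore stands directly on an atom that gains a bond.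

The forecaster reasoned that substantial hydride character would reach C8 at the transition state. It argued that the electrophilicity of C8 would largely set the barrier. An ethyl group, it thought, would leave the ketone highly electrophilic. The forecaster reasoned that the 3-furyl ring would conjugate with the carbonyl, which would stabilize the ketone and reduce its electrophilicity. The ring might also delocalize charge at the transition state, but the forecaster judged that this benefit would be the weaker effect. The forecaster expected the ethyl member to have the lower barrier, by a margin reflecting the conjugation lost on pyramidalization of C8.

The setting, unless another is named: electronic energy, ωB97M-V/def2-TZVP//B3LYP-D3(BJ)/def2-SVP, the gas phase, with a barrier measured from the separated molecules. As to the ordering of the two barriers, the blind forecast that the ethyl member would have the lower barrier holds: the barrier in electronic energy above the separated molecules at ωB97M-V/def2-TZVP//B3LYP-D3(BJ)/def2-SVP in the gas phase for the 3-furyl member, 1.9 kcal/mol, is higher than that for the ethyl member, -0.8 kcal/mol. The blind forecast of 2.5 kcal/mol for the gap by which the ethyl member would lie below the other, both barriers taken in electronic energy above the separated molecules at ωB97M-V/def2-TZVP//B3LYP-D3(BJ)/def2-SVP in the gas phase, came out 0.2 kcal/mol too small, which counts as a hit. Read from one member to the other, the barrier in electronic energy above the separated molecules at ωB97M-V/def2-TZVP//B3LYP-D3(BJ)/def2-SVP in the gas phase of the ethyl member lies 2.7 kcal/mol below that of the 3-furyl member.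

The transition states come next. The charges are IAO charges and the bond orders are of Wiberg's kind, in the IAO basis, at B3LYP-D3(BJ)/def2-SVP. The varied group stands on C8, and the bond to ask about next is H5-C8. H5-C8 is further along than H6-O7 at the transition state of the 3-furyl member, and H5-C8 is further along than H6-N6 at the transition state of the 3-furyl member. In the other member, H5-C8 is further along than H6-N6 at the transition state of the ethyl member.

The bond that gives up H5 is B5-H5. At the transition state of the 3-furyl member, B5-H5 is further along than H6-O7, and at the transition state of the 3-furyl member, B5-H5 is further along than H6-N6. At the transition state of the ethyl member, H6-O7 is less advanced than B5-H5, and B5-H5 is further along than H6-N6 at the transition state of the ethyl member.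

The transfer of H6 remains. H6-O7 and H6-N6 are about equally far along at the transition state of the 3-furyl member, and at the transition state of the ethyl member, H6-O7 and H6-N6 are about equally far along.

As for the position of the saddle point on the path, the transition state is early in both members. Set side by side, the two members are about the same in the mean share of their change in bond order that the four forming and breaking bonds have made, the charge on H6, the charge on N6, the charge on B5, the charge on H5, the charge on C8, the charge on O7 and the synchronicity, all at the transition state. At the end of the step, the reaction energy in electronic energy between the separate, relaxed molecules of the two sides at ωB97M-V/def2-TZVP//B3LYP-D3(BJ)/def2-SVP in the gas phase for the 3-furyl member, -24.2 kcal/mol, is higher than that for the ethyl member, -27.3 kcal/mol. Taken at the level used for the geometries, the barrier in electronic energy above the separated molecules at B3LYP-D3(BJ)/def2-SVP in the gas phase for the ethyl member, -7.3 kcal/mol, is lower than that for the 3-furyl member, -4.4 kcal/mol.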